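`CC[N:2]=[N+:6]=[N-:1].CO[C:7]1=[CH:5]CCC1=O`

Two bonds have to be made: N2-C7 and N1-C5. The reaction as drawn is `CC[N:2]=[N+:6]=[N-:1].CO[C:7]1=[CH:5]CCC1=O>>CC[N:2]1[N:6]=[N:1][C@@H:5]2CCC(=O)[C@:7]12OC`. I start with the azide. N2 carries the ethyl group. N6 is the middle nitrogen, with the formal plus charge. N1 is the terminal nitrogen, with the formal minus charge.

Now the other molecule, a five-membered carbon ring with a ketone in it. C7 carries the methoxy group and is bonded to the ketone carbon. C5 carries one hydrogen. C7 and C5 are joined by the ring's double bond.

As drawn, from left to right, this step is a 1,3-dipolar cycloaddition of an azide to an alkene.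

I pair the atoms. N2 goes to C7. N1 goes to C5. That fixes the new ring: N2, N6, N1, C5 and C7, five atoms, with C5 and C7 shared with the carbon ring. C7-C5 drops to a single bond. N2-N6 drops to a single bond. N6 takes no bond to carbon and stays between N2 and N1. The methoxy group and the ketone stand unchanged on both sides. So I have two bonds to track, N2-C7 and N1-C5.

Now I walk the path from the reactant end, and I fix my terms for it. Unless the sentence names something else, read every energy as electronic energy at B3LYP-D3(BJ)/def2-SVP in the gas phase and every barrier as measured from the complex of the two partners. The bond orders are of Wiberg's kind, in the IAO basis.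

Two distances to watch are N2-C7 and N1-C5. The point at 27% of the stretch of the path in which the bonds change has an electronic energy at B3LYP-D3(BJ)/def2-SVP in the gas phase of 21.7 kcal/mol above the complex of the two partners, with 2.33 Å for N2-C7 (bond order 0.14), 2.21 Å for N1-C5 (0.25).

Where does the transition state lie? 41% of the stretch of the path in which the bonds change lies before the transition state.

How high does it stand? The calculation gives a 23.8 kcal/mol barrier in electronic energy above the complex of the two partners at B3LYP-D3(BJ)/def2-SVP in the gas phase. Beside it I set a 27.7 kcal/mol barrier in electronic energy above the complex of the two partners at ωB97M-V/def2-TZVP//B3LYP-D3(BJ)/def2-SVP in the gas phase.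

Do N2-C7 and N1-C5 change together or one after the other? Along the path N2-C7 lags behind N1-C5. N1-C5 has made half of its change by 44% of the stretch of the path in which the bonds change, and N2-C7 has made half of its change by 65% of that stretch. The path has a single stage.

I look once more at N2-C7 and N1-C5. The point at 51% of the stretch of the path in which the bonds change has an electronic energy at B3LYP-D3(BJ)/def2-SVP in the gas phase of 22.6 kcal/mol above the complex of the two partners, with 2.13 Å for N2-C7 (bond order 0.34), 1.89 Å for N1-C5 (0.60).

From the point at 51% of that stretch the energy has 34.9 kcal/mol yet to fall to the minimum at the product end of the path. For the whole step the calculation has a -12.3 kcal/mol reaction energy in electronic energy between the minima at the two ends of the path at B3LYP-D3(BJ)/def2-SVP in the gas phase.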